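We start with what the drawing gives us, so let us put it on the board: `C/[CH:9]=[CH:3]\[CH:8]=[O:7].C1C[CH:5]=[CH:6]O1>>C[C@@H:9]1[CH:3]=[CH:8][O:7][C@@H:6]2OCC[C@H:5]12`. In the open-chain molecule, C9 carries a methyl group and stands at one end of a chain of four atoms, C9, C3, C8 and O7. C8 is the aldehyde carbon and O7 is its oxygen. The other molecule is a ring of five atoms with one oxygen in it. That ring oxygen sits directly on C6, and C5, across the double bond from C6, is joined to a ring methylene. As drawn, from left to right, this step is a hetero-Diels-Alder reaction of a heterodiene with an alkene.

We can read the changes straight off the two sides. Two new bonds close a ring of six atoms: C9-C5 forms and O7-C6 forms. C5-C6 drops to a single bond, C9-C3 drops to a single bond, C8-O7 drops to a single bond, and C3-C8 rises to a double bond. The path we follow is the exo one.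

What would one expect from these structures? The forecaster reasoned that the ring oxygen would make C5 the nucleophilic carbon and C6 the carbon with a developing positive charge. C5 should attack C9, the electron-poor end of the unsaturated aldehyde. O7 should then close onto C6. The forecaster argued that the bond to that charged carbon would be weak and would form late. So C9-C5 should change before O7-C6. The forecaster concluded that the two bonds would still form in one event with no intermediate, which would give a single stage. The carbon-carbon bonding should be substantial at the transition state, with the oxygen bond short of the midpoint. The forecaster judged that the transition state would be central overall. The forecaster expected a barrier typical of neutral partners with no catalyst.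

Now to the calculation. Unless something else is named, barriers are counted from the complex of the two partners and given in electronic energy, in the gas phase, at B3LYP-D3(BJ)/def2-SVP. Charges are IAO charges and bond orders are Wiberg bond orders in the IAO basis.

On the board we mark C9-C5 and O7-C6. 2% into the stretch of the path in which the bonds change, the electronic energy at B3LYP-D3(BJ)/def2-SVP in the gas phase stands at 12.8 kcal/mol above the complex of the two partners; C9-C5 is 2.59 Å long (bond order 0.07), O7-C6 is 2.66 Å long (0.04).

Where does the transition state lie? The transition state is reached at 35% of the stretch of the path in which the bonds change. The blind forecast that the transition state would be central does not hold: early or late is judged here by the bond orders: on average the two forming bonds have come 35% of their way at the transition state (early under 40%, late over 60%), which makes it early; the place on the way, in per cent of the stretch, is a second measure.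

How high is that saddle point? The calculation puts the climb at a 26.6 kcal/mol barrier in electronic energy above the complex of the two partners at ωB97M-V/def2-TZVP//B3LYP-D3(BJ)/def2-SVP in the gas phase. Beside it we write a 22.4 kcal/mol barrier in electronic energy above the complex of the two partners at B3LYP-D3(BJ)/def2-SVP in the gas phase. The blind forecast of 22.0 kcal/mol for the barrier in electronic energy above the complex of the two partners at B3LYP-D3(BJ)/def2-SVP in the gas phase turned out 0.4 kcal/mol too low, which counts as a hit.

Do C9-C5 and O7-C6 change together or one after the other? The blind forecast that C9-C5 would change before O7-C6 along the path holds: along the path O7-C6 lags behind C9-C5. C9-C5 has made half of its change by 35% of the stretch of the path in which the bonds change, and O7-C6 has made half of its change by 63% of that stretch. On the form of the whole change, the blind forecast that the path would run in one stage holds: along the path the bonds change in one stage.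

We go on past the saddle point and look again at C9-C5 and O7-C6. 76% into the stretch of the path in which the bonds change, the electronic energy at B3LYP-D3(BJ)/def2-SVP in the gas phase stands at 3.6 kcal/mol above the complex of the two partners; C9-C5 is 1.57 Å long (bond order 0.94), O7-C6 is 1.93 Å long (0.57).

The point at 76% of that stretch is not the path's end: its energy stands 24.4 kcal/mol above the minimum at the product end of the path. The calculation gives a reaction energy of -20.8 kcal/mol in electronic energy between the minima at the two ends of the path at B3LYP-D3(BJ)/def2-SVP in the gas phase.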